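Two bonds have to be made in `COC(=O)C[C:8]#[N+:5][S-:4].FC(F)(F)[C:2]#[CH:3]>>COC(=O)C[c:8]1[n:5][s:4][cH:3][c:2]1C(F)(F)F`: C8-C2 and S4-C3. Nothing has to be broken outright. C8-N5 and C2-C3 are each drawn as triple bonds on the left, and neither is drawn triple on the right, where both stand in the new ring. Take the left-hand partner, `COC(=O)C[C:8]#[N+:5][S-:4]`, a nitrile sulfide. Its reacting part is a chain of three atoms, C8, N5 and S4, with a formal positive charge on N5 and a formal negative charge on S4. C8 carries a methylene group, and that methylene carries the methyl ester, which is drawn the same on both sides of the arrow. The other partner, `[CH:3]#[C:2]C(F)(F)F`, is a terminal alkyne: C2 bears the trifluoromethyl group and C3 bears the one hydrogen. Each end of the chain is joined to one end of the alkyne, C8 to C2 and S4 to C3. Walking round the product, `COC(=O)C[c:8]1[n:5][s:4][cH:3][c:2]1C(F)(F)F`, one passes C8, N5, S4, C3 and C2 and returns to C8. The isothiazole drawn there is a ring of five members, and it carries no formal charges. The trifluoromethyl group and the ester-bearing methylene stand on neighbouring ring carbons, and the ring carbon with the hydrogen is bonded to the sulfur. How high is the barrier of this step?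

Each number in a solvent rests on single points at the gas-phase geometries, in electronic energy at B3LYP-D3(BJ)/def2-SVP, and is set against the gas phase; the barrier is counted from the complex of the two partners; up to 0.5 kcal/mol counts as about the same. The calculation gives a barrier of 9.5 kcal/mol in the gas phase. The ester carbon lies two bonds from C8. In the conductor-like model acetonitrile raises the barrier by 1.2 kcal/mol and toluene raises it by 0.6 kcal/mol. C3 is the one alkyne carbon with a hydrogen on it. In SMD acetonitrile raises the barrier by 1.5 kcal/mol and toluene raises it by 0.9 kcal/mol. N5 receives no new bond in the change as drawn. Which of the two continuum models is used, the conductor-like one or SMD, moves the barrier by no more than 0.5 kcal/mol for either solvent. S4 and C8 are the two atoms of the chain that each receive a new bond. Charges are IAO charges. The labelled atoms are, as drawn, the carbon C8, the nitrogen N5 and the sulfur S4 of the nitrile sulfide and the carbons C2 and C3 of the alkyne; at them C8-C2 and S4-C3 form, and C8-N5 and C2-C3 cease to be drawn as triple bonds. At the transition state the labelled atoms bear about as much charge, signs aside, as at the reactant end of the path. In every 100 steps computed alike whose labelled atoms bear about as much charge, signs aside, at the transition state, acetonitrile in the conductor-like model lowers the barrier in 51, raises it in 16 and leaves it about the same in 33: this step belongs to the 16 with the higher barrier; in SMD acetonitrile raises this step's barrier.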